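Bonds to sort out in `C=C/[CH:6]=[N+:7](\C)[CH2-:1].CO[CH:2]=[CH2:3]>>C=C[C@H:6]1[N:7](C)[CH2:1][C@H:2](OC)[CH2:3]1`: C6-C3 and C1-C2 are the two new ones, and nothing is drawn as cut outright. As drawn, from left to right, this step is a 1,3-dipolar cycloaddition of an azomethine ylide to an alkene.

Reading the left side atom by atom, the ylide is a short open chain running C1, N7, C6. C1 is a methylene end and carries the formal negative charge. N7 carries the formal positive charge and a methyl group, and a double bond joins it to C6. C6 holds one hydrogen and a vinyl group. That vinyl group is drawn the same on both sides of the arrow, a bystander to the bond changes. Across the double bond at N7 the drawing puts the vinyl group cis to the methyl group and trans to C1.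

The partner is methyl vinyl ether. C2 holds one hydrogen and the methoxy group, and C3 is the bare methylene end of the double bond.

Now the pairing of the ends. C6-C3 forms at the methylene end of the alkene, and C1-C2 forms at the oxygen-bearing carbon. In the same step C6-N7 drops to a single bond, and C3-C2 drops to a single bond. At the saddle point the reacting atoms form a ring of five atoms, and the transition state is exo.

New in the product is a neutral pyrrolidine ring with no formal charges left. N7 keeps its methyl group, C6 now bears the vinyl group and one hydrogen, C2 bears the methoxy group and one hydrogen, and both C6 and C2 are stereocentres.

Gas phase, electronic energies, barriers from the separated molecules; the geometries come from B3LYP-D3(BJ)/def2-SVP. At B3LYP-D3(BJ)/def2-SVP this step's barrier is 2.4 kcal/mol, at B3LYP-D3(BJ)/def2-TZVP 5.3 kcal/mol: a move by +2.9 kcal/mol. Eight of ten of the 61 steps of its class computed alike show a move between +2.9 kcal/mol and +4.0 kcal/mol, with a median of +3.4 kcal/mol: this step lies at the lower edge of that span. In eight of ten or more of these steps the class's median, added to the barrier at B3LYP-D3(BJ)/def2-SVP, gave the barrier at B3LYP-D3(BJ)/def2-TZVP to within 0.6 kcal/mol: on a next step of the class computed alike allow for that much. For this step the sum is 5.8 kcal/mol and the barrier at B3LYP-D3(BJ)/def2-TZVP 5.3 kcal/mol: 0.5 kcal/mol apart, within the allowance; with nothing added the two barriers lie 2.9 kcal/mol apart; this step is itself among the 61 steps counted.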